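`c1ccc([C:4]#[N+:8][S-:9])cc1.FC(F)(F)OC[C:3]#[CH:2]>>FC(F)(F)OC[c:3]1[s:9][n:8][c:4](-c2ccccc2)[cH:2]1`

`c1ccc([C:4]#[N+:8][S-:9])cc1.CC(=O)OCC[C:3]#[CH:2]>>CC(=O)OCC[c:3]1[s:9][n:8][c:4](-c2ccccc2)[cH:2]1`

Each of the two reactions drawn here, read from left to right, is a 1,3-dipolar cycloaddition of a nitrile sulfide to an alkyne.

The trifluoromethoxy member and the acetoxymethyl member share one nitrile sulfide, `[S-:9][N+:8]#[C:4]c1ccccc1`. In it a phenyl ring sits on C4, C4 is triply bonded to N8, and N8 carries S9; N8 bears the formal positive charge and S9 the formal negative one. The partner in each member is a terminal alkyne, in which C2 carries a hydrogen and C3 carries a methylene group. Two bonds form in each reaction: C4-C2 joins the carbon end of the nitrile sulfide to the terminal alkyne carbon, and S9-C3 joins its sulfur end to the internal alkyne carbon. No bond breaks. C4-N8 and C2-C3, both drawn triple in the reactants, stand as ring bonds in the products.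

The one change lies on the methylene carbon next to C3. In the trifluoromethoxy member, with the alkyne `[CH:2]#[C:3]COC(F)(F)F`, this carbon carries a trifluoromethoxy group, whose oxygen links it to a carbon with three fluorines. In the acetoxymethyl member, with the alkyne `[CH:2]#[C:3]CCOC(C)=O`, it carries an acetoxymethyl group, a second methylene bonded to the oxygen of an acetate ester. Each group therefore sits one atom away from C3, on no atom that gains a bond but on an atom next to one. The products are `FC(F)(F)OC[c:3]1[cH:2][c:4](-c2ccccc2)[n:8][s:9]1` and `CC(=O)OCC[c:3]1[cH:2][c:4](-c2ccccc2)[n:8][s:9]1`: each holds a five-membered ring of S9, N8, C4, C2 and C3, with the phenyl ring on C4, a hydrogen on C2 and the substituted methylene on C3.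

The zero of both barriers is the separated molecules; the geometries come from B3LYP-D3(BJ)/def2-SVP for both kinds of energy, the harmonic frequencies from the same level; all barriers here come from one level, B3LYP-D3(BJ)/def2-SVP, in the gas phase; gaps of 1.0 kcal/mol or less are left uncalled; the free energies are for 298.15 K, each molecule taken as an ideal gas at 1 atm; the free energy, unlike the electronic energy, counts that two separate molecules give up free motion to reach one saddle point.

In electronic energy the calculation gives 4.3 kcal/mol for the trifluoromethoxy member and 5.4 kcal/mol for the acetoxymethyl member: the trifluoromethoxy member has the lower barrier, by 1.1 kcal/mol.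

The barriers in free energy are 16.4 kcal/mol for the trifluoromethoxy member and 19.2 kcal/mol for the acetoxymethyl member, a gap of 2.8 kcal/mol with the trifluoromethoxy member as the lower.

Between electronic energy and free energy the two barriers move by +12.1 kcal/mol (the trifluoromethoxy member) and +13.8 kcal/mol (the acetoxymethyl member); the gap between the two, counted as the acetoxymethyl member's barrier less the trifluoromethoxy member's, changes from +1.1 kcal/mol to +2.8 kcal/mol, by 1.7 kcal/mol.

Taking the counted pairs of the class together, 343 pairs of 273 reactions, the median size of a barrier's move is 11.8 kcal/mol, that of a gap's move 0.4 kcal/mol; 1.0 kcal/mol or less is the move of eight gaps in ten; of the 116 pairs whose gap is called in electronic energy, the order in free energy is the same in 84, the reverse in none and too close to call in 32; this pair is one of those counted.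

As for a further pair of this class, the gap in free energy is usually found within 1.0 kcal/mol of the gap in electronic energy; a barrier by itself moves by 11.8 kcal/mol in the median, at least twice as far as a gap (0.4 kcal/mol); the 1.0 kcal/mol comes from the spread of the gaps' moves and says nothing of the error of the harmonic treatment.

The gap of this pair moves by 1.7 kcal/mol, which lies beyond the 1.0 kcal/mol that covers eight cases of ten; and the order stands: the lower barrier is the trifluoromethoxy member's in electronic energy and in free energy.

How often such an estimate holds was counted on some computed cases of the class; for further cases it may hold less often.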